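Take the structures as drawn, and read off which groups sit on the reacting atoms: `N#Cc1cccc(-c2ccc(-[c:4]3[n:7][s:9][c:1](=O)[o:6]3)cc2)c1>>N#Cc1cccc(-c2ccc([C:4]#[N+:7][S-:9])cc2)c1.O=[C:1]=[O:6]`. As drawn, from left to right, this step is a loss of carbon dioxide from a 1,3,4-oxathiazol-2-one to a nitrile sulfide. What do you see in the starting molecule? Three rings and a cyano group. One benzene ring carries the cyano group, meta to its bond to a second benzene ring, and that second ring carries the heterocycle para to the same bond. Now look at the heterocycle, because everything happens there. It has five ring atoms, and you can walk round them as C4, N7, S9, C1, O6, with O6 bonded back to C4. C4 bears the biphenyl group. C1 bears a carbonyl oxygen outside the ring, an atom without a label. N7 and S9 carry no substituent, and none of the five ring atoms bears a hydrogen.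

Which bonds must change? Two bonds break: C4-O6 and S9-C1. They share no atom, and you can see that cutting both splits the ring into two fragments, one of C1, O6 and the carbonyl oxygen, the other of C4, N7 and S9. The nitrogen-sulfur bond is drawn single on both sides. C1-O6 rises to a double bond, and the first fragment is carbon dioxide. What is new in the other product? C4-N7 is now a triple bond, N7 has a formal plus charge, and S9, bonded to N7 alone, has a formal minus charge. And the far end of the molecule? The cyano group and both benzene rings are drawn the same on each side. One molecule goes in, and two come out.

Both barriers count from the reactant at its lowest located minimum, at B3LYP-D3(BJ)/def2-SVP, with geometries and harmonic frequencies of that level, as an ideal gas at 298.15 K and 1 atm; in this class one molecule passes through the saddle point. Added here are the changes in zero-point energy and thermal enthalpy and the entropy term, which is minus the temperature times the change in entropy. The barrier goes from 34.1 kcal/mol in electronic energy to 30.7 kcal/mol in free energy: by -3.4 kcal/mol. By itself the entropy term is -1.8 kcal/mol: on one molecule's way to the saddle point, translation and nearly all rotation stay as they were. Four in five of 197 counted reactions of the class show a correction from -4.0 kcal/mol to -2.9 kcal/mol, median -3.4 kcal/mol; here it lies inside that range. A margin of 0.6 kcal/mol around the electronic barrier less 3.4 kcal/mol took in at least four in five of these reactions: keep it for a further reaction. Here: 30.7 kcal/mol with the median correction, 30.7 kcal/mol by the calculation: 0.0 kcal/mol apart, inside the margin. With the geometries unchanged, a better level, ωB97M-V/def2-TZVP, gives this step an electronic barrier of 41.9 kcal/mol.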